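One bond has to form in `C[Si](C)(C)[C:9](=[CH2:3])[CH-:2][N+:7](C)=[CH2:8]>>C[Si](C)(C)[C:9]1=[CH:2][N:7](C)[CH2:8][CH2:3]1`, and that is C8-C3; no bond has to break. The drawing also moves other bonds: C9-C3 drops to a single bond, N7-C8 drops to a single bond, and C2-C9 rises to a double bond. The reactant carries a formal negative charge on C2 and a formal positive charge on N7, and the product has no formal charges. The product holds a five-membered ring.

The step drawn here, read from left to right, is a 1,5-electrocyclisation of a C-vinyl azomethine ylide.

Which groups sit on the reacting atoms? C9 carries the trimethylsilyl group, N7 a methyl group, and C3 and C8 are methylene ends. Does the chain close in a single movement, or does it pause at an intermediate on the way? The path runs in one stage.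

How far apart are the two ends at the saddle point, and how far has each bond come? Charges are IAO charges and bond orders are Wiberg bond orders in the IAO basis, at B3LYP-D3(BJ)/def2-SVP. The optimised geometry has C8-C3 at 2.51 Å at the transition state, and the finished ring has C8-C3 at 1.54 Å at the product end of the path. The new bond shows a C8-C3 bond order of 0.42 at the transition state, and C8-C3 has made 29% of its change in bond order.

What of the bonds along the chain? Along it stand a C9-C3 bond order of 1.45, an N7-C8 bond order of 1.29 and a C2-C9 bond order of 1.46.

Does the charge on the two ends shift as they approach? The calculation follows C8 with a charge of -0.33 e at the reactant end of the path to C8 with a charge of -0.29 e at the transition state. It follows C3 with a charge of -0.35 e at the reactant end of the path to C3 with a charge of -0.33 e at the transition state.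

Where, then, does this point lie between reactant and product? The transition state is early.

How high is the climb, and where does the step end? The level is ωB97M-V/def2-TZVP//B3LYP-D3(BJ)/def2-SVP in the gas phase and the energies are given in free energy (low modes after Grimme, 1 atm), unless something else is named; a barrier is counted from the reactant at its lowest located minimum. The climb comes out as a barrier of 7.5 kcal/mol in free energy (low modes after Grimme, 1 atm) above the reactant at its lowest located minimum at ωB97M-V/def2-TZVP//B3LYP-D3(BJ)/def2-SVP in the gas phase. The step closes with a reaction energy in free energy (low modes after Grimme, 1 atm) between the separate, relaxed molecules of the two sides at ωB97M-V/def2-TZVP//B3LYP-D3(BJ)/def2-SVP in the gas phase that comes to -46.4 kcal/mol.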